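What sits on the reacting atoms, as drawn? The dimethylcarbamoyl member is the reaction `CN(C)C(=O)[CH:4]=[N+:2]=[N-:9].C1CC1[C:1]#[CH:3]>>CN(C)C(=O)[C@H:4]1[N:2]=[N:9][C:1](C2CC2)=[CH:3]1`. The acetyl member starts from `CC(=O)[CH:4]=[N+:2]=[N-:9]` and meets the same alkyne, `[CH:3]#[C:1]C1CC1`. In the alkyne, C1 bears the cyclopropyl ring and C3 bears a hydrogen. C4 bears a hydrogen and the carbonyl group, and C4 gains a bond: C4-C3 forms, N9-C1 forms, and a ring of five atoms closes. As drawn, C3-C1 goes from a triple to a double bond, and C4-N2 drops to a single bond. The carbonyl carbon is bonded straight to C4, and the one difference lies on that carbon: a methyl group in one member, a dimethylamino nitrogen in the other.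

What should this change do? The forecaster reasoned that the cyclopropyl ring would raise the filled orbital of the alkyne, so that the empty orbital of the dipole would control the interaction. It reasoned that the acetyl group would pull on C4 with no compensating push. The forecaster argued that the nitrogen lone pair of the dimethylcarbamoyl group would feed the carbonyl, and it expected a weaker pull on C4 and a weaker key interaction. It expected the methyl groups on that nitrogen to twist the carbonyl partly out of conjugation. The forecaster judged that stabilisation of the diazo ground state would cancel part of the gain. The forecaster concluded that the acetyl member would have the lower barrier, and it guessed a figure for the gap.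

What follows is electronic energy at ωB97M-V/def2-TZVP on geometries from B3LYP-D3(BJ)/def2-SVP in the gas phase, with each barrier counted from the separated molecules, wherever nothing else is named. The blind forecast that the acetyl member would have the lower barrier holds: the barrier in electronic energy above the separated molecules at ωB97M-V/def2-TZVP//B3LYP-D3(BJ)/def2-SVP in the gas phase for the acetyl member, 18.2 kcal/mol, is lower than that for the dimethylcarbamoyl member, 20.7 kcal/mol. As for the size of the gap, the blind forecast of 1.2 kcal/mol for the gap by which the acetyl member would lie below the other, both barriers taken in electronic energy above the separated molecules at ωB97M-V/def2-TZVP//B3LYP-D3(BJ)/def2-SVP in the gas phase, came out 1.3 kcal/mol too small, which counts as a hit. For the pair, the barrier in electronic energy above the separated molecules at ωB97M-V/def2-TZVP//B3LYP-D3(BJ)/def2-SVP in the gas phase of the dimethylcarbamoyl member lies 2.5 kcal/mol above that of the acetyl member.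

Now the transition states. The bond orders are of Wiberg's kind, in the IAO basis, at B3LYP-D3(BJ)/def2-SVP. The bonds to ask about are C4-C3, on the atom that carries the group, and then N9-C1. How far has each come in either member, and how evenly? The two members are about the same in the mean share of their change in bond order that the two forming bonds have made, the share of its change in bond order that C4-C3 has made, the share of its change in bond order that N9-C1 has made and the synchronicity, all at the transition state. Where on the path do the two saddle points stand? The transition state is early in both members.

Where does the step end? The reaction energy in electronic energy between the separate, relaxed molecules of the two sides at ωB97M-V/def2-TZVP//B3LYP-D3(BJ)/def2-SVP in the gas phase for the acetyl member, -49.1 kcal/mol, is higher than that for the dimethylcarbamoyl member, -50.5 kcal/mol.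

How much hangs on the method behind the energies? The geometries' own method has its say as well, and the barrier in electronic energy above the separated molecules at B3LYP-D3(BJ)/def2-SVP in the gas phase for the acetyl member, 14.8 kcal/mol, is lower than that for the dimethylcarbamoyl member, 16.1 kcal/mol.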